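`COC(=O)[CH:3]=[N+:7]=[N-:1].CS[CH:9]=[CH2:4]`

The ring of atoms in which the bonds change holds five atoms, C3, N7, N1, C4 and C9: `COC(=O)[CH:3]=[N+:7]=[N-:1].CS[CH:9]=[CH2:4]>>COC(=O)[C@@H:3]1[N:7]=[N:1][CH2:4][C@H:9]1SC`. As drawn, from left to right, this step is a 1,3-dipolar cycloaddition of a diazo compound to an alkene.

On the left side stands methyl diazoacetate, `COC(=O)[CH:3]=[N+:7]=[N-:1]`, a methyl ester with its diazo unit on C3. The ester group and one hydrogen sit on C3. N7 carries the formal plus charge and N1 the formal minus charge. The partner is methyl vinyl sulfide, `[CH2:4]=[CH:9]SC`, whose carbon-carbon double bond runs between C9 and C4. C9 bears the methylthio group and one hydrogen, and C4 is the methylene end.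

On the right side stands a single molecule, `COC(=O)[C@@H:3]1[N:7]=[N:1][CH2:4][C@H:9]1SC`, a pyrazoline: a five-membered ring with a nitrogen-nitrogen double bond between N7 and N1. Two bonds are new, C3-C9 and N1-C4. C3-N7 drops to a single bond, and C9-C4 drops to a single bond. The formal charges on N7 and N1 are gone from the drawing. No atom leaves either molecule. C3 and C9 are stereocentres as drawn in the product, each with its configuration specified.

A single level serves throughout, B3LYP-D3(BJ)/def2-SVP in the gas phase, for geometries and harmonic frequencies too; the class is one in which two molecules become one; a reaction energy here is the product side's energy less the reactant side's, taken between the separate, relaxed molecules of the two sides; each species counts as an ideal gas at 1 atm, 298.15 K. The correction of this step is +18.5 kcal/mol: its reaction energy is -27.4 kcal/mol in electronic energy and -8.9 kcal/mol in free energy. Two molecules end as one, so free motion has turned into vibration: the entropy term alone comes to +15.0 kcal/mol; the remaining +3.5 kcal/mol of the correction comes from zero-point energy and thermal enthalpy. Across all classes, over 22,021 computed steps in which two molecules become one (none larger than 28 non-hydrogen atoms), +18.1 kcal/mol is the median correction, and from +16.1 kcal/mol to +19.7 kcal/mol lie four in five; for a step whose class is not counted, that gives: electronic reaction energy plus 18.1 kcal/mol, margin 2.0 kcal/mol. That margin comes from the classes counted, most of them cycloadditions, and does not hold for every class: many steps that join two molecules add only about 15 kcal/mol. Narrowed to this class (719 counted steps) the median correction is +18.4 kcal/mol and four in five fall between +17.2 kcal/mol and +19.5 kcal/mol; this step lies inside that range. For a further step of the class: add 18.4 kcal/mol to its electronic reaction energy to obtain the one in free energy; margin 1.2 kcal/mol, that range's farthest reach from its median; both margins are on the correction between the two kinds of energy, neither on the level's own error. This step by the coarser rule: -9.3 kcal/mol, against -8.9 kcal/mol from the calculation, a gap of 0.4 kcal/mol, inside that rule's margin of 2.0 kcal/mol. The class's rule on this step: -27.4 kcal/mol plus 18.4 kcal/mol gives -9.0 kcal/mol, 0.1 kcal/mol from the computed -8.9 kcal/mol, inside the class's margin of 1.2 kcal/mol; here the class's rule comes nearer.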